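This case begins with the substituents of `C[C@H:9]1[O:4][C:2](=O)[CH2:3][CH:7]=[C:6]1Br`, a ring of six atoms. C9 carries a methyl group and the ring oxygen O4. Its neighbour C6 carries the bromine and is drawn with a double bond to C7. O4 is joined to C2, the carbonyl carbon of the ester group, and C2 is joined to the methylene carbon C3, which is bonded to C7. The reaction as drawn is `C[C@H:9]1[O:4][C:2](=O)[CH2:3][CH:7]=[C:6]1Br>>C/[CH:9]=[C:6](/Br)[CH:7]=[CH2:3].O=[C:2]=[O:4]`. The step drawn here, read from left to right, is a retro-hetero-Diels-Alder loss of carbon dioxide from a 3,6-dihydro-2-pyranone to a diene. The methyl group stays on C9 and the bromine stays on C6 in the product drawn. Read from the structures, C3-C2 breaks and C9-O4 breaks. C3-C7 rises to a double bond, and C6-C9 rises to a double bond. C7-C6 drops to a single bond, while O4-C2 gains double-bond character in the carbon dioxide that leaves.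

The drawing shows which bonds change; the height of the barrier is a matter for the calculation. The saddle point and the minima on both sides were optimised at B3LYP-D3(BJ)/def2-SVP, and each other level named below is a single point on those geometries. How high is the barrier at each level, and how far apart do the numbers lie? What energy separates the two sides of the step? The level is B3LYP-D3(BJ)/def2-SVP in the gas phase and the energies are given in electronic energy, unless something else is named; a barrier is counted from the reactant at its lowest located minimum. The optimised structures give a 45.1 kcal/mol barrier in electronic energy above the reactant at its lowest located minimum at B3LYP-D3(BJ)/def2-SVP in the gas phase. The first single point gives a 42.1 kcal/mol barrier in electronic energy above the reactant at its lowest located minimum at B3LYP-D3(BJ)/def2-TZVP//B3LYP-D3(BJ)/def2-SVP in the gas phase. The second single point gives a 51.5 kcal/mol barrier in electronic energy above the reactant at its lowest located minimum at ωB97M-V/def2-TZVP//B3LYP-D3(BJ)/def2-SVP in the gas phase.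

Now the products against the reactant, in the same order of levels. The optimised minima give a 3.4 kcal/mol reaction energy in electronic energy between the separate, relaxed molecules of the two sides at B3LYP-D3(BJ)/def2-SVP in the gas phase. Next in the series comes a -2.9 kcal/mol reaction energy in electronic energy between the separate, relaxed molecules of the two sides at B3LYP-D3(BJ)/def2-TZVP//B3LYP-D3(BJ)/def2-SVP in the gas phase. The series closes with a 3.6 kcal/mol reaction energy in electronic energy between the separate, relaxed molecules of the two sides at ωB97M-V/def2-TZVP//B3LYP-D3(BJ)/def2-SVP in the gas phase.

What remains is the size and direction of each difference from the barrier at the level of the geometry, for this one saddle point. Taken in the same order, in electronic energy in the gas phase, the change from B3LYP-D3(BJ)/def2-SVP to B3LYP-D3(BJ)/def2-TZVP//B3LYP-D3(BJ)/def2-SVP lowers the barrier, counted from the reactant at its lowest located minimum, by 3.0 kcal/mol. For the last of the series, in electronic energy in the gas phase, the change from B3LYP-D3(BJ)/def2-SVP to ωB97M-V/def2-TZVP//B3LYP-D3(BJ)/def2-SVP raises the barrier, counted from the reactant at its lowest located minimum, by 6.5 kcal/mol.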